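Question: what happens to the named atoms in the step `C[C@H]1OC[CH2:9][C@H:8]1[OH:4]>>C[C@@H](OC[CH3:9])[CH:8]=[O:4]`, and where does its barrier stand among the steps of its class? C8 bears the hydroxyl group, made up of O4 and H4, and one hydrogen of its own. One neighbour of C8 is the ring carbon that carries the methyl group and is bonded to the ring oxygen. The other neighbour of C8 is C9, a methylene carbon, and the second neighbour of C9 is the methylene carbon on the ring oxygen. Its class: steps of two public data sets, computed anew, in which bonds between the same elements form, break and change their order in the same pattern.

The reactant is a saturated five-membered ring of four carbons and one oxygen: a cyclic ether with a secondary alcohol at C8. The reactant and the product are isomers, and neither carries a formal charge on any atom. The hydroxyl hydrogen H4 passes from O4 to C9: O4-H4 breaks and C9-H4 forms. In the same step the ring bond C9-C8 breaks, so the ring opens, and C8-O4 rises to a double bond. At the saddle point the reacting atoms C9, C8, O4 and H4 form a ring of four atoms. The ring oxygen and the carbon carrying the methyl group keep all their bonds. The product is an open-chain ether: C9 is now the methyl end of an ethyl group on the oxygen, and C8 and O4 now form an aldehyde group on the carbon with the methyl group.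

Electronic energies in the gas phase, barriers from the minimum at the reactant end of the path; both levels on geometries from B3LYP-D3(BJ)/def2-SVP. 85.1 kcal/mol at B3LYP/def2-SVP, 85.2 kcal/mol at B3LYP-D3(BJ)/def2-SVP: this step's barrier moves by +0.1 kcal/mol between the two. In its class, 194 steps computed alike, the same change comes to 0.0 kcal/mol in the median and to between -0.4 kcal/mol and +0.4 kcal/mol in eight of ten: this step lies inside that span. The class's median move, 0.0 kcal/mol, is small: what counts on a next step of this class computed alike is the allowance: the barrier at B3LYP/def2-SVP with the median added came within 0.4 kcal/mol of the barrier at B3LYP-D3(BJ)/def2-SVP in eight of ten or more of these steps. On this step itself 85.1 kcal/mol with the median added gives 85.1 kcal/mol, 0.1 kcal/mol from the 85.2 kcal/mol at B3LYP-D3(BJ)/def2-SVP: within that allowance; taken as it is, the barrier at B3LYP/def2-SVP misses that at B3LYP-D3(BJ)/def2-SVP by 0.1 kcal/mol; this step is one of the 194 steps counted.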